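`Fc1ccccc1[C@@H:2]([CH3:5])[O:1][CH:8]=[O:6]`

Look first at the groups on the reacting atoms. C2 carries the ester oxygen O1, a methyl group whose carbon is C5, and the group that varies. In `[CH3:5][C@@H:2]([O:1][CH:8]=[O:6])c1ccccc1F` that group is a 2-fluorophenyl ring, and in `[CH3:5][C@H:2](CC#N)[O:1][CH:8]=[O:6]` it is a cyanomethyl group. In both, O1 is joined to C8, which bears one hydrogen and a double bond to O6.

What must happen to these atoms? The 2-fluorophenyl member shows it as drawn: `Fc1ccccc1[C@@H:2]([CH3:5])[O:1][CH:8]=[O:6]>>Fc1ccccc1[CH:2]=[CH2:5].[O:1]=[CH:8][OH:6]`. H5 moves from C5 to O6, so H5-O6 forms and H5-C5 breaks. C2-O1 breaks as well. C5-C2 rises to a double bond, O1-C8 rises to a double bond, and C8-O6 drops to a single bond. At the transition state the reacting atoms form a ring of six atoms. The varied group sits directly on C2, an atom that loses a bond.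

What would that group do to the barrier? The forecaster reasoned that C2 would take on positive character as its bond to O1 stretched. It expected the ring on C2 to stabilise that charge and to conjugate with the new double bond. The fluorine was thought to weaken this benefit slightly. The forecaster argued that the cyanomethyl group would destabilise the charge through induction and offer no conjugation. The forecaster therefore expected the 2-fluorophenyl member to have the lower barrier, and it guessed a size for the gap.

What follows is electronic energy at ωB97M-V/def2-TZVP on geometries from B3LYP-D3(BJ)/def2-SVP in the gas phase wherever nothing else is named, with each barrier counted from the reactant at its lowest located minimum. The blind forecast that the 2-fluorophenyl member would have the lower barrier holds: the barrier in electronic energy above the reactant at its lowest located minimum at ωB97M-V/def2-TZVP//B3LYP-D3(BJ)/def2-SVP in the gas phase for the 2-fluorophenyl member, 49.6 kcal/mol, is lower than that for the cyanomethyl member, 53.3 kcal/mol. On the size of the gap, the blind forecast of 5.0 kcal/mol for the gap by which the 2-fluorophenyl member would lie below the other, both barriers taken in electronic energy above the reactant at its lowest located minimum at ωB97M-V/def2-TZVP//B3LYP-D3(BJ)/def2-SVP in the gas phase, came out 1.3 kcal/mol too large, which counts as a hit. Side by side, the barrier in electronic energy above the reactant at its lowest located minimum at ωB97M-V/def2-TZVP//B3LYP-D3(BJ)/def2-SVP in the gas phase of the cyanomethyl member lies 3.7 kcal/mol above that of the 2-fluorophenyl member.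

What do the two transition states look like? Start at C2, where the group sits. Of its bonds, C2-O1 is the one that breaks. In the optimised structures, C2-O1 at the transition state of the cyanomethyl member, 2.04 Å, is shorter than that bond at the transition state of the 2-fluorophenyl member, 2.19 Å. Then comes the hydrogen, on its way from C5 to O6. At the carbon end, H5-C5 at the transition state of the 2-fluorophenyl member, 1.26 Å, is shorter than that bond at the transition state of the cyanomethyl member, 1.32 Å.

How far have the bonds come in each member? The bond orders are of Wiberg's kind, in the IAO basis, at B3LYP-D3(BJ)/def2-SVP. The mean share of their change in bond order that the three forming and breaking bonds have made at the transition state of the 2-fluorophenyl member, 51%, and that at the transition state of the cyanomethyl member, 54%, are about the same. At the transition state of the 2-fluorophenyl member, C2-O1 is further along than H5-O6, and at the transition state of the 2-fluorophenyl member, H5-C5 is less advanced than C2-O1.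

How evenly do the bonds change? The synchronicity at the transition state of the cyanomethyl member, 0.91, is larger than that at the transition state of the 2-fluorophenyl member, 0.80.

Where on the path do the two transition states stand? The transition state is central in both members.

Where does the step end? The reaction energy in electronic energy between the separate, relaxed molecules of the two sides at ωB97M-V/def2-TZVP//B3LYP-D3(BJ)/def2-SVP in the gas phase for the 2-fluorophenyl member, 18.3 kcal/mol, is lower than that for the cyanomethyl member, 20.7 kcal/mol.

How far does the gap hang on the method? The barrier in electronic energy above the reactant at its lowest located minimum at B3LYP-D3(BJ)/def2-SVP in the gas phase for the cyanomethyl member, 48.8 kcal/mol, is higher than that for the 2-fluorophenyl member, 43.5 kcal/mol.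

One distance remains, at the oxygen end of the moving hydrogen. There, H5-O6 at the transition state of the cyanomethyl member, 1.31 Å, is shorter than that bond at the transition state of the 2-fluorophenyl member, 1.40 Å.

Which way does the H5-O6 distance go with the barrier in this pair?

In this pair the lower barrier in electronic energy above the reactant at its lowest located minimum at ωB97M-V/def2-TZVP//B3LYP-D3(BJ)/def2-SVP in the gas phase goes with the longer H5-O6 distance at the transition state.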